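Note to self, bonds by label: which ones have to be made and which have to be broken in `CC(C)O/C=[C:5]1/[CH2:8][C:6](=O)[O:7]1>>CC(C)OC=[C:5]=[CH2:8].O=[C:6]=[O:7]`? As drawn, from left to right, this step is a loss of carbon dioxide from a 4-alkylidene beta-lactone to an allene. C8-C6 breaks and O7-C5 breaks, both of them ring bonds. On the product side, C8-C5 rises to a double bond, and C6-O7 rises to a double bond as well.

Left side: `CC(C)O/C=[C:5]1/[CH2:8][C:6](=O)[O:7]1`, a four-membered ring of C5, C8, C6 and O7. C5 is the ring carbon with the exocyclic double bond; its partner outside the ring has one hydrogen and carries the isopropoxy oxygen. C8 is the ring methylene, with two hydrogens, between C5 and C6. C6 is the lactone carbonyl carbon, with its carbonyl oxygen outside the ring and a single bond to the ring oxygen O7, which links it to C5.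

Right side: two separate molecules. `CC(C)OC=[C:5]=[CH2:8]` is the isopropoxy allene: C5 is the central carbon, C8 is the methylene end, and the third carbon of the chain carries the isopropoxy oxygen. `O=[C:6]=[O:7]` is carbon dioxide, with C6 at its centre, double-bonded to O7 and to the old carbonyl oxygen.

Both levels are run on one set of geometries, from B3LYP-D3(BJ)/def2-SVP; the energies are electronic, in the gas phase; a reaction energy is the difference between the separate, relaxed molecules of the two sides. From B3LYP/def2-SVP to B3LYP-D3(BJ)/def2-SVP this step's reaction energy goes from -3.0 kcal/mol to 0.1 kcal/mol; that is a shift of +3.1 kcal/mol; the two levels give the reaction energy opposite signs. Over 60 counted steps of this class, the median shift is +3.3 kcal/mol and eight of ten fall between +2.9 kcal/mol and +4.5 kcal/mol; among those counted, this step lies inside that span. With a further step of this class in hand, the class's rule gives that step's reaction energy at B3LYP-D3(BJ)/def2-SVP as the one at B3LYP/def2-SVP plus 3.3 kcal/mol, allowing 1.2 kcal/mol, that span's farthest reach from its median; it is the shift's spread that the margin measures: how near either level comes to the true value is another matter. This step by the rule: -3.0 kcal/mol plus 3.3 kcal/mol comes to 0.3 kcal/mol; at B3LYP-D3(BJ)/def2-SVP the calculation gives 0.1 kcal/mol, a gap of 0.2 kcal/mol, inside the margin.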